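A: Start from the drawing, `C[C:2](=[O:4])[N:9](N)[O:6][CH3:1]`. N9 carries three things: an amino group, the methoxy oxygen O6 with its methyl carbon C1, and the acetyl carbon C2. C2 bears a methyl group of its own and the carbonyl oxygen O4.

B: And the product?

A: `C/[C:2](=[O+:4]/[CH3:1])[N:9](N)[O-:6]`. The methyl carbon C1 now sits on O4, which is drawn with a positive formal charge, and O6 stays on N9 with a negative one. Two bonds change as drawn: C1-O6 breaks and C1-O4 forms. It is a methyl shift from one oxygen to the other within the same molecule.

B: Which atoms take part at the saddle point?

A: C1, O6, N9, C2 and O4. At the saddle point these reacting atoms form a ring of five.

B: A methyl group handed between two oxygens, with formal charges appearing on both. How high is the barrier, and how much does the number move when the level changes?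

A: The convention comes before any number: what follows is electronic energy at B3LYP-D3(BJ)/def2-SVP in the gas phase wherever nothing else is named, with each barrier counted from the minimum at the reactant end of the path. The saddle point and the minima on both sides were optimised there, and every other level is a single point on those geometries. For the methyl shift the calculation gives a barrier of 59.5 kcal/mol in electronic energy above the minimum at the reactant end of the path at B3LYP-D3(BJ)/def2-SVP in the gas phase.

B: What remains when the dispersion term is left out?

A: Then the calculation gives a barrier of 60.0 kcal/mol in electronic energy above the minimum at the reactant end of the path at B3LYP/def2-SVP//B3LYP-D3(BJ)/def2-SVP in the gas phase.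

B: And the two levels with the triple-zeta basis?

A: One of them yields a barrier of 66.4 kcal/mol in electronic energy above the minimum at the reactant end of the path at M06-2X/def2-TZVP//B3LYP-D3(BJ)/def2-SVP in the gas phase. The other yields a barrier of 62.9 kcal/mol in electronic energy above the minimum at the reactant end of the path at ωB97M-V/def2-TZVP//B3LYP-D3(BJ)/def2-SVP in the gas phase.

B: Now the reaction energies, in the same order of levels.

A: At the geometry's own level the calculation finds a reaction energy in electronic energy between the minima at the two ends of the path at B3LYP-D3(BJ)/def2-SVP in the gas phase that comes to 20.1 kcal/mol. With the dispersion term removed it finds a reaction energy in electronic energy between the minima at the two ends of the path at B3LYP/def2-SVP//B3LYP-D3(BJ)/def2-SVP in the gas phase that comes to 20.2 kcal/mol. Next comes a reaction energy in electronic energy between the minima at the two ends of the path at M06-2X/def2-TZVP//B3LYP-D3(BJ)/def2-SVP in the gas phase that comes to 20.6 kcal/mol. The fourth level gives a reaction energy in electronic energy between the minima at the two ends of the path at ωB97M-V/def2-TZVP//B3LYP-D3(BJ)/def2-SVP in the gas phase that comes to 21.4 kcal/mol.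

B: Back to the barrier, then. What are the shifts against the geometry's own level?

A: As the calculation has it, at B3LYP-D3(BJ)/def2-SVP, in electronic energy, the D3(BJ) dispersion term moves the barrier, counted from the minimum at the reactant end of the path, by 0.5 kcal/mol, which counts as about the same. For the next level, set against B3LYP-D3(BJ)/def2-SVP, M06-2X/def2-TZVP//B3LYP-D3(BJ)/def2-SVP raises the barrier, counted from the minimum at the reactant end of the path, by 6.9 kcal/mol, both in electronic energy in the gas phase. Finally, set against B3LYP-D3(BJ)/def2-SVP, ωB97M-V/def2-TZVP//B3LYP-D3(BJ)/def2-SVP raises the barrier, counted from the minimum at the reactant end of the path, by 3.4 kcal/mol, both in electronic energy in the gas phase.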